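The same two molecules, `C[C:1]#[N+:7][CH2-:5]` and `CO[C:4]#[C:8]C`, can join in two ways, and the paths differ in which carbon meets which. In the nitrogen-bearing molecule, the methylene end C5 is bound to N7, and N7 is triple-bonded to C1, which carries a methyl group. In the other molecule, a triple bond joins C4, which bears the methoxy group, to C8, which bears a methyl group. Two bonds form on each path, and each new pair of bonds closes a five-membered ring that holds one nitrogen. On the methoxy-bearing carbon at unsubstituted carbon path, drawn as `C[C:1]#[N+:7][CH2-:5].CO[C:4]#[C:8]C>>CO[C:4]1=[C:8](C)[C:1](C)=[N:7][CH2:5]1`, C1-C8 and C5-C4 form. The product `CO[C:4]1=[C:8](C)[C:1](C)=[N:7][CH2:5]1` has the methoxy-bearing carbon bound to the ring methylene, and C1 is double-bonded to N7. On the methoxy-bearing carbon at substituted carbon path, drawn as `C[C:1]#[N+:7][CH2-:5].CO[C:4]#[C:8]C>>CO[C:4]1=[C:8](C)[CH2:5][N:7]=[C:1]1C`, C1-C4 and C5-C8 form. The product `CO[C:4]1=[C:8](C)[CH2:5][N:7]=[C:1]1C` has the methoxy-bearing carbon bound to C1, which is again double-bonded to N7, while C8 is bound to the ring methylene. In both rings, C4 and C8 stay joined by a double bond.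

By bond order is meant the Wiberg bond order in the IAO basis, by charge the IAO charge, at B3LYP-D3(BJ)/def2-SVP. How far has each new bond come at the transition state? For the pairing of C1 with C8 and of C5 with C4, C1-C8 has covered 15% of the way to its product bond order at the transition state of the methoxy-bearing carbon at unsubstituted carbon path, and C5-C4 has covered 20% of the way to its product bond order. For the pairing of C1 with C4 and of C5 with C8, C1-C4 has covered 20% of the way to its product bond order at the transition state of the methoxy-bearing carbon at substituted carbon path, and C5-C8 has covered 14% of the way to its product bond order.

How high are the two barriers? The setting, unless another is named: electronic energy, ωB97M-V/def2-TZVP//B3LYP-D3(BJ)/def2-SVP, the gas phase, with a barrier measured from the separated molecules. In the calculation, the barrier in electronic energy above the separated molecules at ωB97M-V/def2-TZVP//B3LYP-D3(BJ)/def2-SVP in the gas phase on the methoxy-bearing carbon at unsubstituted carbon path, 9.9 kcal/mol, and that on the methoxy-bearing carbon at substituted carbon path, 9.4 kcal/mol, are about the same. Set as a gap, the barrier in electronic energy above the separated molecules at ωB97M-V/def2-TZVP//B3LYP-D3(BJ)/def2-SVP in the gas phase of the methoxy-bearing carbon at substituted carbon path and that of the methoxy-bearing carbon at unsubstituted carbon path lie 0.5 kcal/mol apart, which counts as about the same. For the verdict between the two, the methoxy-bearing carbon at substituted carbon path and the methoxy-bearing carbon at unsubstituted carbon path lie too close to name a winner.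

What do the atoms of the forming ring carry at the two transition states? Beginning with the two ends of the nitrogen-bearing molecule, the charge on C1 at the transition state of the methoxy-bearing carbon at unsubstituted carbon path, 0.03 e, is more negative than that at the transition state of the methoxy-bearing carbon at substituted carbon path, 0.07 e, and the charge on C5 at the transition state of the methoxy-bearing carbon at unsubstituted carbon path, -0.24 e, is more positive than that at the transition state of the methoxy-bearing carbon at substituted carbon path, -0.27 e. The carbons of the former triple bond show a charge of 0.08 e on C4 at the transition state of the methoxy-bearing carbon at unsubstituted carbon path and a charge of -0.15 e on C8. On the other path, the same two atoms show a charge of 0.09 e on C4 at the transition state of the methoxy-bearing carbon at substituted carbon path and a charge of -0.18 e on C8.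

Where do the saddle points lie? The transition state is early in both paths. Beyond them stand the two isomeric rings, and the reaction energy in electronic energy between the separate, relaxed molecules of the two sides at ωB97M-V/def2-TZVP//B3LYP-D3(BJ)/def2-SVP in the gas phase on the methoxy-bearing carbon at substituted carbon path, -103.3 kcal/mol, is higher than that on the methoxy-bearing carbon at unsubstituted carbon path, -105.2 kcal/mol. One further comparison returns to the barriers: the barrier in electronic energy above the separated molecules at B3LYP-D3(BJ)/def2-SVP in the gas phase on the methoxy-bearing carbon at substituted carbon path, 6.7 kcal/mol, is lower than that on the methoxy-bearing carbon at unsubstituted carbon path, 7.9 kcal/mol.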